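Student: For the step `CCC[N-:5]/[N+:8](C)=[N:2]/C.CC(=O)[C:9]#[CH:4]>>CCC[N:5]1[N:8](C)[N:2](C)[CH:4]=[C:9]1C(C)=O`, how high is the barrier, and what does the transition state look like?

Tutor: The forecaster reasoned at first sight that the acetyl group should withdraw density from the triple bond and that the terminal carbon C4 should be the natural site of nucleophilic attack. That was a thought from the drawing alone, so let us go through the drawing slowly.

The step drawn here, read from left to right, is a 1,3-dipolar cycloaddition of an azimine to an alkyne.

Partner A is `CCC[N-:5]/[N+:8](C)=[N:2]/C`, which bears N2, N5 and N8, and partner B is `[CH:4]#[C:9]C(C)=O`, which bears C4 and C9.

Partner A is a chain of three nitrogens. N5 carries the propyl group and a formal negative charge, N8 in the middle carries a methyl group and a formal positive charge, and N2 at the other end carries the second methyl group. Partner B has its acetyl group on C9 and a hydrogen on C4. Two bonds must form, N2-C4 and N5-C9. They close a ring of five atoms: N5, N8, N2, C4 and C9. In the product, N2-N8 drops to a single bond, and the triple bond between C4 and C9 has become a double bond. The acetyl group stays on C9, outside the ring.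

Now for what could be foreseen from that drawing. The forecaster judged that the dipole should be rich in electrons at both ends and that the triple bond should be strongly activated. It concluded that the barrier should be low for this kind of step. The forecaster expected the bond to C4 to be the further advanced one at the transition state, since a nucleophile should attack that carbon. It expected the bond to C9 to lag, since negative charge at C9 should spread into the carbonyl oxygen. So N5-C9 should be the longer of the two forming bonds at that point. The forecaster reasoned that a strongly exothermic step with a low barrier should have an early transition state. It pictured both forming bonds as still long there.

Now we can open the calculation and take your questions in turn. The level is ωB97X-D/def2-TZVP//B3LYP-D3(BJ)/def2-SVP in the gas phase and the energies are given in enthalpy, unless something else is named; a barrier is counted from the separated molecules.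

Before the climb itself, look at the orbitals of the separate molecules. Partner A has the HOMO of partner A at -5.3 eV at B3LYP-D3(BJ)/def2-SVP and the LUMO of partner A at -0.7 eV at B3LYP-D3(BJ)/def2-SVP. Partner B has the HOMO of partner B at -7.4 eV at B3LYP-D3(BJ)/def2-SVP and the LUMO of partner B at -1.8 eV at B3LYP-D3(BJ)/def2-SVP. Setting the orbitals of one partner against those of the other, the gap from the HOMO of partner B to the LUMO of partner A at B3LYP-D3(BJ)/def2-SVP, 6.7 eV, is larger than the gap from the HOMO of partner A to the LUMO of partner B at B3LYP-D3(BJ)/def2-SVP, 3.5 eV.

Next comes the saddle point, the structure your question is really about. The optimised geometry has a single imaginary frequency of 355i cm-1. We will come back to that vibration once the energies are settled.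

The height of the climb is your main question, but it helps to fix the two ends of the step beforehand. Between those ends the calculation has a reaction energy of -55.9 kcal/mol in enthalpy between the separate, relaxed molecules of the two sides at ωB97X-D/def2-TZVP//B3LYP-D3(BJ)/def2-SVP in the gas phase.

Does a surrounding medium shift the height? Going from the gas phase to the SMD (solvation model based on density) continuum model of toluene at B3LYP-D3(BJ)/def2-SVP, in electronic energy, moves the barrier, counted from the separated molecules, by 0.3 kcal/mol, which counts as about the same. Going from the gas phase to the SMD (solvation model based on density) continuum model of acetonitrile at B3LYP-D3(BJ)/def2-SVP, in electronic energy, lowers the barrier, counted from the separated molecules, by 1.4 kcal/mol.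

Now the height itself, which is what you asked. On the geometries optimised at B3LYP-D3(BJ)/def2-SVP, the saddle point's and those of the minima on both sides, the barrier in enthalpy above the separated molecules in the gas phase comes to 11.8 kcal/mol at B3LYP-D3(BJ)/def2-SVP, 15.5 kcal/mol at M06-2X/6-311+G(d,p), 11.0 kcal/mol at PBE0-D3(BJ)/def2-SVP, 17.8 kcal/mol at ωB97M-V/def2-TZVP and 18.1 kcal/mol at ωB97X-D/def2-TZVP. The blind forecast of 10.0 kcal/mol for the barrier in enthalpy above the separated molecules at ωB97X-D/def2-TZVP//B3LYP-D3(BJ)/def2-SVP in the gas phase came out 8.1 kcal/mol too low.

Your second question concerns the transition state, and the two forming bonds come next, one at a time. Take N2-C4. The path ends with an N2-C4 distance of 1.38 Å at the product end of the path, and the saddle point has an N2-C4 distance of 1.93 Å at the transition state. The forecast of 2.15 Å for N2-C4 came out 0.22 Å too long.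

Then take N5-C9. Its product value is an N5-C9 distance of 1.43 Å at the product end of the path, and the optimised saddle point shows an N5-C9 distance of 2.65 Å at the transition state. Concerning this distance, the forecast of 2.45 Å for N5-C9 came out 0.20 Å too short.

Distances are one measure, and the electrons give us another. By bond order is meant the Wiberg bond order in the IAO basis, by charge the IAO charge, at B3LYP-D3(BJ)/def2-SVP. The saddle point has an N2-C4 bond order of 0.43 at the transition state and an N5-C9 bond order of 0.13. The bonds that the partners brought along stand at an N2-N8 bond order of 1.26, a C4-C9 bond order of 2.41 and an N5-N8 bond order of 1.44.

Electrons also pass from one molecule to the other on the way up: partner A has given up 0.24 e of charge at the transition state, and partner B has taken up 0.24 e of charge at the transition state.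

Here is the vibration I promised to return to. In that motion, N2-C4 makes up 97% of the stretching of the two forming bonds in the imaginary mode, and N5-C9 makes up 3% of the stretching of the two forming bonds in the imaginary mode.

Last comes the position on the path. N2-C4 stands at 35% of its change in bond order at the transition state, and N5-C9 stands at 12% of its change in bond order. The pair of forming bonds has a synchronicity of 0.49 at the transition state. On average the two forming bonds stand at 23% of their change in bond order at the transition state. The blind forecast that the transition state would be early holds: the saddle point is early.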